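Take the drawing as it stands: `C[S@:2]([CH2:1][CH:6]=[CH2:5])=[N:8]S(=O)(=O)c1ccncc1>>C[S:2][N:8](S(=O)(=O)c1ccncc1)[CH2:5][CH:6]=[CH2:1]`. On the left, S2 bears a methyl group, an allyl chain attached through C1, and a double bond to N8. N8 bears a sulfonyl group, and the sulfonyl sulfur bears a pyridine ring. At the far end of the allyl chain sits C5, a terminal methylene joined by a double bond to C6. On the right, N8 bears S2, the sulfonyl group and C5, and the methyl group stays on S2. What has to change? C5-N8 forms and C1-S2 breaks, while C5-C6 and S2-N8 drop to single bonds and C6-C1 rises to a double bond. The step drawn here, read from left to right, is a [2,3] rearrangement of an allyl sulfilimine to an N-allyl sulfenamide.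

A sceptic asks where any number comes from before accepting it. The saddle point and the minima on both sides were optimised at B3LYP-D3(BJ)/def2-SVP, and every other level here is a single point on those geometries. Energies are given in electronic energy at B3LYP-D3(BJ)/def2-SVP in the gas phase and a barrier is counted from the reactant at its lowest located minimum, unless something else is named. How high does the saddle point stand above the reactant? The optimised structures give a barrier that comes to 11.5 kcal/mol above the reactant at its lowest located minimum, in electronic energy at B3LYP-D3(BJ)/def2-SVP in the gas phase. And where does the product lie? The step as a whole comes to a -26.6 kcal/mol reaction energy between the reactant and the product, each at its lowest located minimum, in electronic energy at B3LYP-D3(BJ)/def2-SVP in the gas phase.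

Does the barrier depend on the level? For each further level, three things have to be known: the barrier, the reaction energy and the shift.

Begin with B3LYP/def2-SVP, which keeps the basis set of the geometry's own level. What does it make of this saddle point? It returns a barrier that comes to 14.1 kcal/mol above the reactant at its lowest located minimum, in electronic energy at B3LYP/def2-SVP//B3LYP-D3(BJ)/def2-SVP in the gas phase. For the whole step it gives a -25.0 kcal/mol reaction energy between the reactant and the product, each at its lowest located minimum, in electronic energy at B3LYP/def2-SVP//B3LYP-D3(BJ)/def2-SVP in the gas phase. What is the shift in the barrier? With B3LYP-D3(BJ)/def2-SVP as the reference, B3LYP/def2-SVP//B3LYP-D3(BJ)/def2-SVP gives a barrier, counted from the reactant at its lowest located minimum, that is 2.6 kcal/mol higher, in electronic energy in the gas phase.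

Now the basis set changes: what stands at B3LYP/6-31G(d)? The single point delivers a barrier that comes to 14.5 kcal/mol above the reactant at its lowest located minimum, in electronic energy at B3LYP/6-31G(d)//B3LYP-D3(BJ)/def2-SVP in the gas phase. Between the two ends of the step it gives a -22.2 kcal/mol reaction energy between the reactant and the product, each at its lowest located minimum, in electronic energy at B3LYP/6-31G(d)//B3LYP-D3(BJ)/def2-SVP in the gas phase. And the shift? With B3LYP-D3(BJ)/def2-SVP as the reference, B3LYP/6-31G(d)//B3LYP-D3(BJ)/def2-SVP gives a barrier, counted from the reactant at its lowest located minimum, that is 3.0 kcal/mol higher, in electronic energy in the gas phase.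

What happens if the geometry's own level is kept and only its basis set is exchanged? At B3LYP-D3(BJ)/def2-TZVP the saddle point comes out with a barrier that comes to 15.8 kcal/mol above the reactant at its lowest located minimum, in electronic energy at B3LYP-D3(BJ)/def2-TZVP//B3LYP-D3(BJ)/def2-SVP in the gas phase. The two minima are separated by a -16.3 kcal/mol reaction energy between the reactant and the product, each at its lowest located minimum, in electronic energy at B3LYP-D3(BJ)/def2-TZVP//B3LYP-D3(BJ)/def2-SVP in the gas phase. How big is the shift here? With B3LYP-D3(BJ)/def2-SVP as the reference, B3LYP-D3(BJ)/def2-TZVP//B3LYP-D3(BJ)/def2-SVP gives a barrier, counted from the reactant at its lowest located minimum, that is 4.3 kcal/mol higher, in electronic energy in the gas phase.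

One level remains, with another functional and another basis set: ωB97X-D/6-311+G(d,p). Its single point yields a barrier that comes to 18.3 kcal/mol above the reactant at its lowest located minimum, in electronic energy at ωB97X-D/6-311+G(d,p)//B3LYP-D3(BJ)/def2-SVP in the gas phase. The step as a whole carries a -24.9 kcal/mol reaction energy between the reactant and the product, each at its lowest located minimum, in electronic energy at ωB97X-D/6-311+G(d,p)//B3LYP-D3(BJ)/def2-SVP in the gas phase. The last question is the shift once more. With B3LYP-D3(BJ)/def2-SVP as the reference, ωB97X-D/6-311+G(d,p)//B3LYP-D3(BJ)/def2-SVP gives a barrier, counted from the reactant at its lowest located minimum, that is 6.8 kcal/mol higher, in electronic energy in the gas phase. Outside that comparison, ωB97M-V/def2-TZVP, which benchmarks usually find more accurate, gives this step a barrier of 22.5 kcal/mol and a reaction energy of -17.8 kcal/mol on the same geometries.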